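The bonds that have to be made and broken are read from the labels of the reaction as drawn, `CN(C)[C:3]([N-:5][N+:4]#[C:7]C)=[O:2]>>CN(C)[c:3]1[n:5][n:4][c:7](C)[o:2]1`. As drawn, from left to right, this step is a ring closure of an N-acyl nitrile imine to a 1,3,4-oxadiazole. The reactant is an open chain of labelled atoms. O2 is doubly bonded to C3, C3 is singly bonded to N5, N5 is singly bonded to N4, and N4 is triply bonded to C7. Beyond O2 and N5, C3 carries a dimethylamino group, whose nitrogen bears two methyl groups and has no label. C7 carries one methyl group beside N4. The formal charges stand on neighbouring atoms, minus on N5 and plus on N4, and the molecule is neutral overall. No labelled atom bears a hydrogen. O2 and C7 are the two ends of the labelled chain, and these are the atoms that have to meet. One bond forms, C7-O2, which joins the carbonyl oxygen to the carbon at the far end of the chain. No bond breaks: the remaining changes are changes of order among bonds already present. C3-O2 drops to a single bond. N5-C3 gains double-bond character. C7-N4, triple as drawn in the reactant, is a double bond of the ring as drawn in the product. No atom leaves and none is added, so reactant and product are isomers. New in the product is a five-membered ring of O2, C3, N5, N4 and C7, free of formal charges, in which O2 bridges C3 and C7, C3 bears the dimethylamino group and C7 bears the methyl group. The geometries come from B3LYP-D3(BJ)/def2-SVP; the barriers, electronic energies in the gas phase, count from the reactant at its lowest located minimum. From B3LYP/def2-SVP to B3LYP-D3(BJ)/def2-SVP this step's barrier goes from 9.7 kcal/mol to 8.9 kcal/mol: by -0.8 kcal/mol. Of its class 44 steps are computed alike: for them that move has a median of -1.2 kcal/mol, and eight of ten lie between -1.3 kcal/mol and -0.9 kcal/mol: this step lies over the upper end of that span. In eight of ten or more of these steps the class's median, added to the barrier at B3LYP/def2-SVP, gave the barrier at B3LYP-D3(BJ)/def2-SVP to within 0.3 kcal/mol: on a next step of the class computed alike allow for that much. Tried on this step: 8.5 kcal/mol expected, 8.9 kcal/mol found at B3LYP-D3(BJ)/def2-SVP: off by 0.4 kcal/mol, outside the allowance.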